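`N#C[C:2]([CH:1]=[CH2:4])=[CH2:5].C/[CH:6]=[CH:7]/C#N>>C[C@@H:6]1[CH2:5][C:2](C#N)=[CH:1][CH2:4][C@H:7]1C#N`

`N#C[C:2]([CH:1]=[CH2:4])=[CH2:5].C/[CH:6]=[CH:7]/[N+](=O)[O-]>>C[C@H:6]1[CH2:5][C:2](C#N)=[CH:1][CH2:4][C@@H:7]1[N+](=O)[O-]`

One class holds both reactions shown: taken from left to right as drawn, either one is a Diels-Alder reaction.

Both reactions have the same diene on the left-hand side, `N#C[C:2]([CH:1]=[CH2:4])=[CH2:5]`: a chain of four carbons, C4, C1, C2 and C5, with double bonds C4-C1 and C2-C5 and a cyano group on C2. Beside it stands a partner with a double bond C7-C6 and a methyl group on C6. In the cyano member that partner is `C/[CH:6]=[CH:7]/C#N`; in the nitro member it is `C/[CH:6]=[CH:7]/[N+](=O)[O-]`. The right-hand side of each reaction is a single molecule built around a six-membered carbon ring: `C[C@@H:6]1[CH2:5][C:2](C#N)=[CH:1][CH2:4][C@H:7]1C#N` for the cyano member and `C[C@H:6]1[CH2:5][C:2](C#N)=[CH:1][CH2:4][C@@H:7]1[N+](=O)[O-]` for the nitro member. Set against the left-hand side, each product has two new bonds, C4-C7 and C5-C6. C4-C1, C2-C5 and C7-C6 each drop to a single bond, and C1-C2 rises to a double bond. The one group that differs sits on C7: a cyano group in the cyano member, a nitro group in the nitro member. C7 is itself an atom whose bonds change. On the left-hand side the group sits on one end of a double bond; on the right-hand side it sits on a ring carbon bonded to C4 and C6.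

Only the level changes; the reaction energies stay electronic and in the gas phase; one definition serves both members: right-hand side less left-hand side, taken between the separate, relaxed molecules of the two sides; a difference of 1.0 kcal/mol or less is too close to call; above that, the lower reaction energy is the more negative or less positive one; the four numbers rest on the structures optimised at B3LYP-D3(BJ)/def2-SVP.

At M06-2X/def2-TZVP the reaction energy of the cyano member is -44.9 kcal/mol and that of the nitro member -48.0 kcal/mol: a difference of 3.1 kcal/mol, and the nitro member lies lower.

Taken at ωB97M-V/def2-TZVP, the reaction energy is -46.8 kcal/mol in the cyano member's case and -49.8 kcal/mol in the nitro member's: the nitro member is lower in reaction energy by 3.0 kcal/mol.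

The nitro member's reaction energy less the cyano member's equals the energy of an exchange on paper, in which the nitro member's reaction runs forwards and the cyano member's backwards.

The shifts from M06-2X/def2-TZVP to ωB97M-V/def2-TZVP are -1.9 kcal/mol (the cyano member) and -1.8 kcal/mol (the nitro member); the difference between the two changes by 0.1 kcal/mol, from -3.1 kcal/mol to -3.0 kcal/mol.

From 3,823 reactions of this class 3,579 pairs were formed and counted: a reaction energy shifts by 2.6 kcal/mol in the median, a difference by 0.2 kcal/mol (sizes only); eight in ten differences change by 0.4 kcal/mol at most; a lower member is named at M06-2X/def2-TZVP in 2,149 pairs; at ωB97M-V/def2-TZVP that member stays lower in 2,058, gives way in none, and the call is too close in 91; that count includes this pair.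

For a pair of the class that was not counted, no correction is applied: the difference at M06-2X/def2-TZVP is taken over at ωB97M-V/def2-TZVP, and eight times out of ten that misses by 0.4 kcal/mol or less; the lower member stays the lower in 2,058 of 2,149 pairs that can be ranked; one reaction energy alone shifts by 2.6 kcal/mol in the median, at least double the 0.2 kcal/mol of a difference; what is measured is the change of level, not the error of either level.

Carried over unchanged, this pair's difference would be off by 0.1 kcal/mol, within the 0.4 kcal/mol allowed; the nitro member stays the lower member, at M06-2X/def2-TZVP and at ωB97M-V/def2-TZVP.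

How often such an estimate holds was counted on some computed cases of the class; for further cases it may hold less often.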